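How high a barrier stands between a hydrogen on a ring carbon and the end oxygen of the group next to that carbon?

I write the step down as drawn: `COC(=O)C[C@]1(C)CC/[C:5](=[O+:1]/[O-:7])[CH2:8]C1>>COC(=O)C[C@]1(C)CC[C:5]([O:1][OH:7])=[CH:8]C1`.

As drawn, from left to right, this step is a 1,4-shift of a hydrogen from the syn alkyl group of a carbonyl oxide to its end oxygen.

I read the left side. The ring has six carbons. C5 is one of them, and it has a double bond to O1. O1 has a formal positive charge, and O7, bonded to O1, has a formal negative charge. C8 is the ring neighbour of C5 and carries H8. The ring carbon opposite C5 carries a methyl group and a side chain that ends in an ester group.

Now I read the right side. The former H8 is on O7. O1 has single bonds to C5 and O7, and the formal charges are gone. I can list the changes. H8-O7 forms. H8-C8 breaks. C8-C5 rises to a double bond. C5-O1 drops to a single bond.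

I have four questions. How long are the two bonds to H8 at the saddle point? How far has each come? Which way does charge shift? How high is the climb?

I take the lengths. The saddle point shows lengths of 1.37 Å for H8-O7 and 1.34 Å for H8-C8 at the transition state. For the two ends of the path, I set beside them an H8-C8 distance of 1.10 Å at the reactant end of the path and an H8-O7 distance of 0.97 Å at the product end of the path.

Next I need a measure of progress. Bond orders are Wiberg bond orders in the IAO basis and charges are IAO charges, at B3LYP-D3(BJ)/def2-SVP.

At the saddle point I find H8-C8 with a bond order of 0.50 at the transition state and H8-O7 with a bond order of 0.36. H8-C8 has made 44% of its change in bond order, and H8-O7 has made 40% of its change in bond order. Which of the two has come further? H8-C8 and H8-O7 are about equally far along at the transition state.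

What about the two bonds around C5? The structure has C8-C5 with a bond order of 1.31 at the transition state and C5-O1 with a bond order of 1.32.

Where does that place the saddle point on the path? The transition state is central, and the path has a single stage.

I line up the charges atom by atom. The moving atom shows 0.18 e on H8 at the reactant end of the path and 0.24 e on H8 at the transition state. The carbon it leaves shows -0.28 e on C8 at the reactant end of the path and -0.35 e on C8 at the transition state. The oxygen it reaches shows -0.46 e on O7 at the reactant end of the path and -0.40 e on O7 at the transition state.

I turn to the energies. Unless the sentence names something else, read every energy as free energy (low modes after Grimme, 1 atm) at ωB97M-V/def2-TZVP on geometries from B3LYP-D3(BJ)/def2-SVP in the gas phase and every barrier as measured from the minimum at the reactant end of the path.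

The climb comes out as a barrier of 12.6 kcal/mol at ωB97M-V/def2-TZVP//B3LYP-D3(BJ)/def2-SVP in the gas phase, in free energy (low modes after Grimme, 1 atm), above the minimum at the reactant end of the path.

Where does the step end? It closes with a -21.2 kcal/mol reaction energy at ωB97M-V/def2-TZVP//B3LYP-D3(BJ)/def2-SVP in the gas phase, in free energy (low modes after Grimme, 1 atm), between the minima at the two ends of the path.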